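`C/[N+:2]([CH2-:5])=[CH:9]\C#N.CC(C)(C)[CH:8]=[CH2:1]`

Let us start with the one thing we change: the group on C8. In one member that group is tert-butyl, in the other it is methoxymethyl, and nothing else differs. On the board we write the tert-butyl reaction as `C/[N+:2]([CH2-:5])=[CH:9]\C#N.CC(C)(C)[CH:8]=[CH2:1]>>CC(C)(C)[C@@H:8]1[CH2:5][N:2](C)[C@H:9](C#N)[CH2:1]1`. The methoxymethyl member keeps `[CH2-:5]/[N+:2](C)=[CH:9]/C#N` and brings `[CH2:1]=[CH:8]COC` as its partner. Reading the labels, C5 bonds to C8 and C9 bonds to C1, so two bonds form and a ring closes, while C1-C8 and N2-C9 each drop to a single bond. Our group therefore stands directly on an atom that gains a bond.

That leaves us with some open questions. What does the swap do to the barrier? How long is each new bond at the transition state, and does either one come along ahead of the other? And where does the step end?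

We need our terms on the board before any energy. What follows is electronic energy at ωB97M-V/def2-TZVP on geometries from B3LYP-D3(BJ)/def2-SVP in the gas phase wherever nothing else is named, with each barrier counted from the separated molecules. Each member's transition state is the endo one; the exo paths are not compared here. Turning to the barrier in the calculation, going from the tert-butyl member to the methoxymethyl member lowers the barrier in electronic energy above the separated molecules at ωB97M-V/def2-TZVP//B3LYP-D3(BJ)/def2-SVP in the gas phase by 4.2 kcal/mol, from 5.6 kcal/mol to 1.4 kcal/mol.

Now we look at the two transition states. By bond order is meant the Wiberg bond order in the IAO basis, by charge the IAO charge, at B3LYP-D3(BJ)/def2-SVP. On the reaction path, the transition state is early in both members. We begin with the bond at the atom that carries the group, where the calculation finds that C5-C8 at the transition state of the methoxymethyl member, 2.32 Å, is shorter than that bond at the transition state of the tert-butyl member, 2.39 Å. Then we move to the other new bond, and here C9-C1 at the transition state of the tert-butyl member, 2.40 Å, is shorter than that bond at the transition state of the methoxymethyl member, 2.46 Å. How evenly do the two bonds change within each member? C5-C8 and C9-C1 are about equally far along at the transition state of the tert-butyl member, and C5-C8 and C9-C1 are about equally far along at the transition state of the methoxymethyl member.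

Next we turn to the charges, beginning with the partner of C8. For this atom, the charge on C5 at the transition state of the methoxymethyl member, -0.21 e, is more positive than that at the transition state of the tert-butyl member, -0.24 e. At the other pair of reacting atoms, the two members are about the same in the charge on C9 and the charge on C1, all at the transition state.

Now we follow the step down to the closed ring, and for the whole step the reaction energy in electronic energy between the separate, relaxed molecules of the two sides at ωB97M-V/def2-TZVP//B3LYP-D3(BJ)/def2-SVP in the gas phase for the methoxymethyl member, -67.4 kcal/mol, is lower than that for the tert-butyl member, -65.5 kcal/mol.

What goes with the lower barrier in this pair, among the distances at the transition state?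

In this pair the lower barrier in electronic energy above the separated molecules at ωB97M-V/def2-TZVP//B3LYP-D3(BJ)/def2-SVP in the gas phase goes with the shorter C5-C8 distance at the transition state.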